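Your task with this step is to name the bonds made and broken, label by label, and the drawing is where you start: `COc1ccccc1[C@@H:6]1[CH2:1][C:3](=O)[O:8]1>>COc1ccccc1[CH:6]=[CH2:1].O=[C:3]=[O:8]`. As drawn, from left to right, this step is a loss of carbon dioxide from a beta-lactone ([2+2] cycloreversion to an alkene). Which bonds are gone on the product side? C1-C3 breaks, and C6-O8 breaks. Which bonds are new? No two atoms that stand apart in the reactant end up bonded, but two bonds already present change. C1-C6 rises to a double bond, and O8-C3 rises to a double bond.

What is the reactant? It is a lactone with a four-membered ring. That ring holds C6, C1, C3 and O8, and C3 carries the carbonyl oxygen outside the ring. What sits at the reacting atoms? C6 bears one hydrogen and an aryl ring with a methoxy group ortho to the point of attachment, and it is a stereocentre as drawn. C1 is a methylene carbon with two hydrogens. And what are the two products? One is an alkene, a styrene whose vinyl group, made up of C6 and C1, stands ortho to the methoxy group; C6 is no stereocentre there. The other is carbon dioxide, with C3 bonded to O8 and to the carbonyl oxygen, each by a double bond.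

The two levels differ in how the energy is computed, not in the structures: the geometries are those of B3LYP-D3(BJ)/def2-SVP; the energies are electronic, in the gas phase; by reaction energy is meant the difference between the separate, relaxed molecules of the two sides. The reaction energy of this step is -9.2 kcal/mol at B3LYP-D3(BJ)/def2-SVP, -14.5 kcal/mol at B3LYP-D3(BJ)/def2-TZVP; the shift is -5.3 kcal/mol. In this class, with 172 steps counted, the median shift is -6.0 kcal/mol, with eight of ten between -6.7 kcal/mol and -5.1 kcal/mol; this step is among those counted and lies inside that span. For a further step of this class, take 6.0 kcal/mol off its reaction energy at B3LYP-D3(BJ)/def2-SVP to estimate the one at B3LYP-D3(BJ)/def2-TZVP, give or take 0.9 kcal/mol, as far as that span reaches from the median; the margin is on the shift between the two levels alone, not on how accurate either level is. This step by the rule: -9.2 kcal/mol less 6.0 kcal/mol comes to -15.2 kcal/mol, where B3LYP-D3(BJ)/def2-TZVP gives -14.5 kcal/mol; the two values lie 0.7 kcal/mol apart, inside the margin.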